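The bonds to be made and broken are those between the labelled atoms of `[H]/N=[C:1](\[CH:2]=[CH:4]\N)[N:3](C)C>>[H]/N=[C:1]1\[CH-:2][C@@H:4](N)[N+:3]1(C)C`. The steps of one class all share one pattern of changing bonds between the same elements; in this step a carbon-nitrogen bond forms and a carbon-carbon double bond becomes a single bond; the members are steps that start from one molecule, taken from a public data set and computed anew. In the steps of one class the same bonds change and the same ones share an atom; the members have at most 10 non-hydrogen atoms. The reactant is an open-chain amidine. Its central carbon, C1, carries three groups: an imine nitrogen bearing one hydrogen, the dimethylamino nitrogen N3, and the alkenyl carbon C2. C2 bears one hydrogen and is doubly bonded to C4, which bears one hydrogen and a primary amino group. N3 has no hydrogen; its three bonds go to C1 and to the two methyl groups. The atoms that must join, N3 and C4, are linked through C1 and C2 and stand at the two ends of that chain. The new bond N3-C4 forms, and C2-C4 drops to a single bond. The step starts from one molecule and ends in one isomeric molecule, with no atom gained or lost. New in the product is a four-membered ring of C1, C2, C4 and N3, with the imine group outside the ring on C1. N3 now bears four carbon substituents and a formal positive charge, C2 bears one hydrogen and a formal negative charge, and C4 is a stereocentre bearing hydrogen and the amino group. On geometries from B3LYP-D3(BJ)/def2-SVP throughout: electronic energies in the gas phase, with barriers from the minimum at the reactant end of the path. -1.3 kcal/mol: by so much this step's barrier moves from B3LYP/def2-SVP, 42.9 kcal/mol, to B3LYP-D3(BJ)/def2-SVP, 41.6 kcal/mol. Over 96 steps of the class, computed alike, that change has a median of -0.4 kcal/mol; its middle eight tenths run from -1.3 kcal/mol to +0.4 kcal/mol: this step lies at the lower edge of that span. A small median move, -0.4 kcal/mol: the allowance is what to mind; for a next step computed alike expect the barrier at B3LYP-D3(BJ)/def2-SVP within 0.9 kcal/mol of its barrier at B3LYP/def2-SVP plus the class's median: it held in eight of ten or more of these steps. This step's own barriers, 42.9 kcal/mol at B3LYP/def2-SVP and 41.6 kcal/mol at B3LYP-D3(BJ)/def2-SVP, differ by 1.3 kcal/mol; the class's median added gives a sum of 42.5 kcal/mol, 0.9 kcal/mol away: within the allowance. The 96 steps counted include this step.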